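As drawn, the first reactant `C[C:2](=[O:5])[CH:10]=[C:6]=[O:3]` carries a methyl group on the carbonyl carbon C2, and C10, which bears one hydrogen, links that carbonyl to the ketene carbon C6 with its terminal oxygen O3. The second reactant `C[Si](C)(C)[C:7]#[CH:9]` is an alkyne with a trimethylsilyl group on C7 and a hydrogen on C9. In the product `C[Si](C)(C)[c:7]1[c:6](=[O:3])[cH:10][c:2](C)[o:5][cH:9]1` the bonds O5-C9 and C6-C7 are new bonds, and a six-membered ring results in which the silyl group stands next to the ring carbonyl.

The forecaster reasoned that an alkyne is a poorer partner than an alkene in such a cycloaddition. It reasoned further that the ketene fragment would have to distort to reach the alkyne. From this the forecaster expected a barrier above that of an addition to a carbonyl group or an enol ether, yet one that should remain thermally accessible. For the energy of reaction, the forecaster argued that two pi bonds would be exchanged for two sigma bonds and that the ketene unit would be relieved. It also thought that the conjugated ring of the product would add further stabilisation.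

A convention is needed at this point: energies are given in electronic energy at ωB97M-V/def2-TZVP//B3LYP-D3(BJ)/def2-SVP in the gas phase, unless something else is named, and a barrier is counted from the separated molecules. For this saddle point the calculation gives a barrier of 20.0 kcal/mol in electronic energy above the separated molecules at ωB97M-V/def2-TZVP//B3LYP-D3(BJ)/def2-SVP in the gas phase. The blind forecast of 23.0 kcal/mol for the barrier in electronic energy above the separated molecules at ωB97M-V/def2-TZVP//B3LYP-D3(BJ)/def2-SVP in the gas phase came out 3.0 kcal/mol too high. The products lie at a -52.7 kcal/mol reaction energy in electronic energy between the separate, relaxed molecules of the two sides at ωB97M-V/def2-TZVP//B3LYP-D3(BJ)/def2-SVP in the gas phase. On the energy of reaction, the blind forecast of -60.0 kcal/mol for the reaction energy in electronic energy between the separate, relaxed molecules of the two sides at ωB97M-V/def2-TZVP//B3LYP-D3(BJ)/def2-SVP in the gas phase came out 7.3 kcal/mol too low.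

The same saddle point can be quoted with other numbers once the level is varied: on the geometries optimised at B3LYP-D3(BJ)/def2-SVP, the saddle point's and those of the minima on both sides, the barrier in electronic energy above the separated molecules in the gas phase comes to 11.6 kcal/mol at B3LYP-D3(BJ)/def2-SVP, 15.8 kcal/mol at B3LYP-D3(BJ)/def2-TZVP, 14.8 kcal/mol at PBE0-D3(BJ)/def2-TZVP, 20.1 kcal/mol at ωB97X-D/6-311+G(d,p) and 20.0 kcal/mol at ωB97M-V/def2-TZVP. Each of these can be referred to the level of the geometry. With the basis set alone changed, set against B3LYP-D3(BJ)/def2-SVP, B3LYP-D3(BJ)/def2-TZVP//B3LYP-D3(BJ)/def2-SVP raises the barrier, counted from the separated molecules, by 4.2 kcal/mol, both in electronic energy in the gas phase. For the second hybrid functional, set against B3LYP-D3(BJ)/def2-SVP, PBE0-D3(BJ)/def2-TZVP//B3LYP-D3(BJ)/def2-SVP raises the barrier, counted from the separated molecules, by 3.1 kcal/mol, both in electronic energy in the gas phase. Finally, set against B3LYP-D3(BJ)/def2-SVP, ωB97X-D/6-311+G(d,p)//B3LYP-D3(BJ)/def2-SVP raises the barrier, counted from the separated molecules, by 8.5 kcal/mol, both in electronic energy in the gas phase.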